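`[Pd:4](<-[P:5](C(C)C)(C(C)C)C(C)C)([CH2:6][CH2:3]c1c(Nc2nc(cs2)-c2ccccn2)ncc(c1)C(F)(F)F)[Br:1]`

A: Both sides of this step keep the same frame: the pyridine ring with its trifluoromethyl group, the amine bridge from that ring to the thiazole ring, the further pyridine ring on the thiazole, and the isopropyl groups on P5.
B: Let us see the whole step.
A: Here it is: `[Pd:4](<-[P:5](C(C)C)(C(C)C)C(C)C)([CH2:6][CH2:3]c1c(Nc2nc(cs2)-c2ccccn2)ncc(c1)C(F)(F)F)[Br:1]>>[PdH:4]<-1(<-[P:5](C(C)C)(C(C)C)C(C)C)(<-[CH:3](=[CH2:6]1)c1c(ncc(c1)C(F)(F)F)Nc1nc(cs1)-c1ccccn1)[Br:1]`
B: Where do the figures come from?
A: Both geometries and energies were computed with a neural network potential, OrbMol v2.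
B: What sits on the metal at the start?
A: In the starting complex Pd4 bears triisopropylphosphine and bromide.
B: Read the chain on Pd4 for me.
A: C6 is the methylene carbon on Pd4, and C3 next to it carries H3 and the pyridine ring.
B: Which bonds change?
A: In the drawing Pd4-H3 forms while C3-H3 breaks; C3 joins Pd4 as part of the bound alkene.
B: What name does the step carry?
A: The change drawn is a beta-hydride elimination at palladium.
B: Does the drawing hide any contact at the start?
A: It is not drawn, but at the start H3 and C3 are already held by Pd4, an agostic contact.
B: Which atoms face each other across Pd4?
A: On Pd4, C6 lies opposite P5 at the start and the former H3 opposite Br1 at the end; forms with the ligands rearranged were left out.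
B: Follow the hydrogen first. How does it travel?
A: C3-H3 is 1.19 Å in the reactant form and 1.64 Å at the saddle. Pd4-H3 is 1.56 Å at the transition state and 1.52 Å in the product form.
B: And the two carbons?
A: Pd4-C3 runs from 2.32 Å in the reactant form to 2.24 Å in the transition structure. Pd4-C6 goes from 2.01 Å in the reactant form to 2.13 Å at the saddle point and to 2.32 Å in the product form. C6-C3 moves from 1.49 Å through 1.41 Å in the transition state to 1.36 Å.
B: What do the ligands on Pd4 do meanwhile?
A: Pd4-P5 reads 2.33 Å in the transition structure, against 2.40 Å in the reactant form and 2.27 Å in the product form. Pd4-Br1 goes from 2.45 Å in the reactant form to 2.51 Å at the transition state and to 2.56 Å in the product form. At the transition state the angle P5-Pd4-H3 is 89°, in the product form 78°.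
B: What stands behind the energies?
A: OrbMol v2 approximates ωB97M-V/def2-TZVPD; a small network taught at that level on similar steps corrected its electronic energies.
B: On what scale do we read them?
A: The zero is the starting minimum, in gas-phase electronic energy. The step passes over a 2.2 kcal/mol barrier. The barrier is that of a single starting conformer. The end lies 2.8 kcal/mol below the start.
B: What limits these figures?
A: In one direction, forward or back, the barrier is near the error of the method. Electronic energies contain no zero-point energy, while a hydrogen moves in this step.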